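`C[c:8]1[n:1][n:10][cH:9][n:5][n:6]1.CC(C)(C)[C:7]#[CH:3]>>CC(C)(C)[C:7]1=[CH:3][C@@:8]2(C)[N:1]=[N:10][C@@H:9]1[N:5]=[N:6]2`

`C[c:8]1[n:1][n:10][cH:9][n:5][n:6]1.COB(OC)[C:7]#[CH:3]>>COB(OC)[C:7]1=[CH:3][C@:8]2(C)[N:1]=[N:10][C@H:9]1[N:5]=[N:6]2`

The two reactions shown share their class: either one, taken from left to right as drawn, is a Diels-Alder reaction of an azine with an alkyne.

The single change between the two structures is the group on C7: a tert-butyl group, attached through its central carbon, in the tert-butyl member, and a dimethoxyboryl group, attached through boron, in the dimethoxyboryl member. On the left-hand side of each reaction stand two molecules. One is a tetrazine, a six-membered ring of C8, N1, N10, C9, N5 and N6 with a methyl group on C8. The other is a terminal alkyne, with its triple bond between C3 and C7 and hydrogen on C3. On the right-hand side stands one bicyclic molecule, in which C8 and C9 are bridgeheads linked by three two-atom bridges: N1 and N10, N6 and N5, C3 and C7. In both members, two bonds form, C8-C3 and C9-C7. No pair of atoms bonded on the left-hand side is parted on the right-hand side. C3-C7 is a double bond on the right-hand side; C8-N1, N10-C9, C8-N6 and N5-C9 drop to single bonds; N1-N10 and N6-N5 rise to double bonds. The changed group stands on C7 on both sides, an atom whose bonds change: an alkyne carbon on the left-hand side, and on the right-hand side a carbon of the ring double bond that holds the new bond to C9.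

Both reaction energies are defined alike: the difference between the separate, relaxed molecules of the two sides, with the left-hand side subtracted; at neither level is a structure relaxed again: reactants and products stand as optimised at B3LYP-D3(BJ)/def2-SVP; which member has the lower, that is the more negative, reaction energy is said only for differences above 1.0 kcal/mol; neither the kind of energy nor the medium changes: each number is an electronic reaction energy in the gas phase.

At B3LYP-D3(BJ)/def2-SVP, -40.6 kcal/mol is computed as the reaction energy of the tert-butyl member, -37.5 kcal/mol as that of the dimethoxyboryl member: the tert-butyl member is lower in reaction energy by 3.1 kcal/mol.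

The tert-butyl member's reaction energy at ωB97M-V/def2-TZVP amounts to -40.3 kcal/mol, the dimethoxyboryl member's to -36.0 kcal/mol; the difference comes to 4.3 kcal/mol, and the lower value belongs to the tert-butyl member.

The difference, the dimethoxyboryl member's reaction energy less the tert-butyl member's, is what a formal exchange would cost or give: the dimethoxyboryl member's reaction forwards together with the tert-butyl member's backwards.

The tert-butyl member's reaction energy shifts by +0.3 kcal/mol between B3LYP-D3(BJ)/def2-SVP and ωB97M-V/def2-TZVP; the dimethoxyboryl member's shifts by +1.5 kcal/mol; with its sign, the difference is +3.1 kcal/mol before and +4.3 kcal/mol after the change, 1.2 kcal/mol apart.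

The count for this class covers 100 pairs built from 84 reactions: this change of level shifts a reaction energy by 1.0 kcal/mol and the difference within a pair by 0.9 kcal/mol, median sizes; in eight pairs out of ten the difference changes by at most 1.2 kcal/mol; 82 pairs can be ranked at B3LYP-D3(BJ)/def2-SVP, and at ωB97M-V/def2-TZVP the ranking is unchanged in 71, reversed in none and lost, as too close, in 11; this pair is one of the pairs counted for the class.

If a pair is a new one of this class, take the difference at ωB97M-V/def2-TZVP to be its value at B3LYP-D3(BJ)/def2-SVP: within 1.2 kcal/mol of that value eight times out of ten; of the 82 ranked pairs the ranking survives in 71; single reaction energies are shifted more, but less than twice as much: 1.0 kcal/mol against 0.9 kcal/mol in the median; whether either level is right in itself, these counts do not say.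

For this pair the rule is off by 1.2 kcal/mol, a miss within the 1.2 kcal/mol that covers eight pairs in ten; at B3LYP-D3(BJ)/def2-SVP as at ωB97M-V/def2-TZVP, the lower reaction energy belongs to the tert-butyl member.

How often such an estimate holds was counted on some computed cases of the class; for further cases it may hold less often.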